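What does the step `CC(=O)N(C)[C:7]1=[CH:4][C@@H:9]2CC[C@H:2]1[C:6]2=[O:8]>>CC(=O)N(C)[C:7]1=[CH:2]CC[CH:9]=[CH:4]1.[C-:6]#[O+:8]` do to its bonds? On the left, C6, the carbonyl carbon, stands between the bridgehead carbons C2 and C9, and an amide nitrogen with a methyl group and an acetyl group sits on C7, next to C2. The step drawn here, read from left to right, is a cheletropic loss of carbon monoxide from a cyclic ketone to a diene. The reactant is a bicyclic ketone: a six-membered carbon ring with a carbonyl bridge across it. The ring's double bond is C4-C7, and the ring also holds two methylene groups. C2 and C9 are stereocentres as drawn on the left; the right side has no stereocentre. The right side holds two molecules. One is a six-membered ring with two conjugated double bonds, and the amide nitrogen sits on one of the diene's carbons. The other is carbon monoxide, made up of C6 and O8. C9-C6 breaks and C2-C6 breaks, so the bridge leaves the ring. C9-C4 rises to a double bond, C7-C2 rises to a double bond, and C4-C7 drops to a single bond. C6-O8 is drawn double in the ketone and triple in carbon monoxide, where C6 carries a formal negative charge and O8 a formal positive charge. No bond on the right joins a pair of atoms that was unbonded on the left. A single level serves throughout, B3LYP-D3(BJ)/def2-SVP in the gas phase, for geometries and harmonic frequencies too; the two reaction energies told here are taken between the separate, relaxed molecules of the two sides, as the product side's energy less the reactant side's; the class is one in which one molecule becomes two. A correction of -4.6 kcal/mol leads from this step's reaction energy of 10.4 kcal/mol in electronic energy to 5.8 kcal/mol with zero-point energy. Splitting one molecule into two turns some vibrations into free motion; each vibration holds zero-point energy even at absolute zero, and the product side carries less of that energy. Leaving the class aside and counting all 8,144 computed steps in which one molecule becomes two, none larger than 24 non-hydrogen atoms, -3.8 kcal/mol is the median correction, and from -5.0 kcal/mol to -2.4 kcal/mol lie four in five; for a step whose class is not counted, that gives: electronic reaction energy less 3.8 kcal/mol, margin 1.4 kcal/mol. Among 454 counted steps of this class the median correction is -4.1 kcal/mol; -4.3 kcal/mol to -3.8 kcal/mol holds four in five; this step lies under that range. The class's rule gives a further step's reaction energy with zero-point energy as its electronic reaction energy less 4.1 kcal/mol, give or take 0.3 kcal/mol (how far that range reaches from its median); it is the correction's spread that the margin measures: how accurate the reaction energy is at this level is another matter. On this step the coarser rule gives 6.6 kcal/mol against 5.8 kcal/mol computed: 0.8 kcal/mol apart, inside the coarser rule's margin of 1.4 kcal/mol. By the class's median, 10.4 kcal/mol less 4.1 kcal/mol, the estimate for this step is 6.3 kcal/mol: a gap of 0.5 kcal/mol to the computed 5.8 kcal/mol, outside the class's margin of 0.3 kcal/mol; here the class's rule comes nearer.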